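`COC(C)=[C:1]=[O:9].C[C:6](F)=[C:4]=O`

The left side holds two ketenes. In the first, C1 is the central carbon, double-bonded to O9, and the carbon next to it carries a methoxy group and a methyl group. In the second, C4 is the central carbon, and its neighbour C6 carries a methyl group and a fluorine atom. The step as drawn is `COC(C)=[C:1]=[O:9].C[C:6](F)=[C:4]=O>>CO/C(C)=[C:1]1/[O:9][C:4](=O)[C@@:6]1(C)F`. As drawn, from left to right, this step is a [2+2] cycloaddition of two ketenes to a 4-alkylidene beta-lactone (the diketene type). The drawn product carries a four-membered ring with a carbonyl group, and an exocyclic double bond joins this ring to the carbon that holds the methoxy and methyl groups. C6-C1 and C4-O9 are the new bonds, while C6-C4 and C1-O9 each drop to a single bond.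

The forecaster reasoned that O9 would be a good donor toward C4. It thought that the fluorine on C6 would make C4 more electrophilic and would lower the cost of pyramidalizing C6. The quaternary centre at C6 and the methyl group on the enol ether carbon should make the transition state tighter than for unsubstituted ketenes, so the barrier would stand above that of a bare ketene pair. For the reaction energy the forecaster reasoned that two cumulated double bonds would be traded for a four-membered ring and that ring closure would cost a good part of the bond-forming gain. The conjugated enol ether and the relief of the fluorinated ketene should still keep the step clearly downhill.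

Barriers are counted from the separated molecules; unless something else is named they are given in electronic energy, in the gas phase, at ωB97M-V/def2-TZVP//B3LYP-D3(BJ)/def2-SVP. The calculation gives a barrier of 10.1 kcal/mol in electronic energy above the separated molecules at ωB97M-V/def2-TZVP//B3LYP-D3(BJ)/def2-SVP in the gas phase. The blind forecast of 27.0 kcal/mol for the barrier in electronic energy above the separated molecules at ωB97M-V/def2-TZVP//B3LYP-D3(BJ)/def2-SVP in the gas phase came out 16.9 kcal/mol too high.

The same saddle point can be described in several ways. The vibrational correction leads to a barrier of 10.9 kcal/mol in electronic energy with zero-point energy above the separated molecules at ωB97M-V/def2-TZVP//B3LYP-D3(BJ)/def2-SVP in the gas phase. Next in the series comes a barrier of 10.3 kcal/mol in enthalpy above the separated molecules at ωB97M-V/def2-TZVP//B3LYP-D3(BJ)/def2-SVP in the gas phase. The free energy of activation is the difference in free energy between the transition state and the reactants in their standard state. The first such value is a barrier of 23.9 kcal/mol in free energy (harmonic, 1 atm) above the separated molecules at ωB97M-V/def2-TZVP//B3LYP-D3(BJ)/def2-SVP in the gas phase. A different treatment of the low modes yields a barrier of 24.4 kcal/mol in free energy (low modes after Grimme, 1 atm) above the separated molecules at ωB97M-V/def2-TZVP//B3LYP-D3(BJ)/def2-SVP in the gas phase. With the other standard state, the two values are a barrier of 22.0 kcal/mol in free energy (harmonic, 1 M) above the separated molecules at ωB97M-V/def2-TZVP//B3LYP-D3(BJ)/def2-SVP in the gas phase and a barrier of 22.5 kcal/mol in free energy (low modes after Grimme, 1 M) above the separated molecules at ωB97M-V/def2-TZVP//B3LYP-D3(BJ)/def2-SVP in the gas phase.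

The geometries can also stay as they are while the method changes. The barrier in electronic energy above the separated molecules in the gas phase, always with the saddle point and the minima on both sides as optimised at B3LYP-D3(BJ)/def2-SVP, comes to 7.3 kcal/mol at B3LYP-D3(BJ)/def2-SVP, 6.1 kcal/mol at B3LYP-D3(BJ)/6-31G(d), 10.8 kcal/mol at M06-2X/def2-TZVP, 9.7 kcal/mol at ωB97X-D/def2-SVP and 10.1 kcal/mol at ωB97M-V/def2-TZVP. Set against the level of the geometries, in electronic energy in the gas phase, the change from B3LYP-D3(BJ)/def2-SVP to B3LYP-D3(BJ)/6-31G(d)//B3LYP-D3(BJ)/def2-SVP lowers the barrier, counted from the separated molecules, by 1.3 kcal/mol. Of the remaining pair, in electronic energy in the gas phase, the change from B3LYP-D3(BJ)/def2-SVP to M06-2X/def2-TZVP//B3LYP-D3(BJ)/def2-SVP raises the barrier, counted from the separated molecules, by 3.5 kcal/mol, and in electronic energy in the gas phase, the change from B3LYP-D3(BJ)/def2-SVP to ωB97X-D/def2-SVP//B3LYP-D3(BJ)/def2-SVP raises the barrier, counted from the separated molecules, by 2.4 kcal/mol.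

The step ends at the four-membered ring. The calculation places there a reaction energy in electronic energy between the minima at the two ends of the path at ωB97M-V/def2-TZVP//B3LYP-D3(BJ)/def2-SVP in the gas phase that comes to -47.4 kcal/mol. The counterpart on the level of the geometries is a reaction energy in electronic energy between the minima at the two ends of the path at B3LYP-D3(BJ)/def2-SVP in the gas phase that comes to -44.0 kcal/mol. The other pair of end points gives a reaction energy in electronic energy between the separate, relaxed molecules of the two sides at ωB97M-V/def2-TZVP//B3LYP-D3(BJ)/def2-SVP in the gas phase that comes to -52.1 kcal/mol. The blind forecast of -20.0 kcal/mol for the reaction energy in electronic energy between the separate, relaxed molecules of the two sides at ωB97M-V/def2-TZVP//B3LYP-D3(BJ)/def2-SVP in the gas phase came out 32.1 kcal/mol too high.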